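On seeing `[CH2:1]=[CH:6][CH:8]1C[C:4]1(N)[NH2:2]` beside `[H]/[N:2]=[C:4](/N)C/[CH:8]=[CH:6]/[CH3:1]`, the forecaster thought of a hydrogen handed round a ring of six atoms. The ring runs through H2, N2, C4, C8, C6 and C1. The labelled reaction is `N[C:4]1([NH2:2])C[CH:8]1[CH:6]=[CH2:1]>>[H]/[N:2]=[C:4](/N)C/[CH:8]=[CH:6]/[CH3:1]`.

What do the drawn structures demand? N2-H2 breaks and C1-H2 forms, so the hydrogen leaves the amino nitrogen for the terminal carbon of the vinyl group. C4-C8 breaks, and with it the three-membered ring opens. C4-N2 rises to a double bond, C8-C6 rises to a double bond, and C6-C1 drops to a single bond. A second amino group remains on C4 throughout.

How high would the climb be? The forecaster reasoned that a plain hydrogen shift of this type should be costly. It reasoned that opening the small ring should release energy and should bring the barrier down. The forecaster argued that the second amino group on C4 should stabilise the growing carbon-nitrogen double bond, and that this should bring the barrier down again.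

Where along the path would the saddle point lie? The forecaster expected a step that gives off much energy, which should place the hydrogen transfer before its midpoint. It reasoned that a carbon-carbon bond of the small ring should stretch easily, so that the overall position should be central.

What lengths would go with that? The forecaster expected the new bond from C1 to H2 to be still long at the saddle point. It expected the ring bond from C4 to C8 to be stretched well beyond an ordinary single bond.

Now the geometry from the calculation. The starting minimum has C4-C8 at 1.53 Å at the reactant end of the path and N2-H2 at 1.02 Å. The calculation gives lengths of 1.61 Å for C1-H2 and 1.25 Å for N2-H2 and 2.29 Å for C4-C8 at the transition state.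

How far has each bond changed there? For this question, charges are IAO charges and bond orders are Wiberg bond orders in the IAO basis, at B3LYP-D3(BJ)/def2-SVP. The calculation finds that C4-C8 has made 82% of its change in bond order at the transition state, while N2-H2 has made 42% of its change in bond order and C1-H2 has made 37% of its change in bond order. On the two bonds to hydrogen, N2-H2 and C1-H2 are about equally far along at the transition state. Over the whole set, the three forming and breaking bonds have made 54% of their change in bond order on average at the transition state.

Then the energies. As a convention, what follows is electronic energy at ωB97M-V/def2-TZVP on geometries from B3LYP-D3(BJ)/def2-SVP in the gas phase wherever nothing else is named, with each barrier counted from the minimum at the reactant end of the path. The calculation gives a 40.4 kcal/mol barrier in electronic energy above the minimum at the reactant end of the path at ωB97M-V/def2-TZVP//B3LYP-D3(BJ)/def2-SVP in the gas phase. For the step as a whole it gives a reaction energy of -24.7 kcal/mol in electronic energy between the minima at the two ends of the path at ωB97M-V/def2-TZVP//B3LYP-D3(BJ)/def2-SVP in the gas phase.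

The verdicts come item by item. On the barrier: the blind forecast of 28.0 kcal/mol for the barrier in electronic energy above the minimum at the reactant end of the path at ωB97M-V/def2-TZVP//B3LYP-D3(BJ)/def2-SVP in the gas phase came out 12.4 kcal/mol too low. On the position of the saddle point: the blind forecast that the transition state would be central holds: the transition state is central. On the bond to hydrogen at C1: the blind forecast of 1.55 Å for C1-H2 at the transition state came out 0.06 Å too short, which counts as a hit. On the ring bond: the forecast of 2.10 Å for C4-C8 came out 0.19 Å too short.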